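A: In `C[C@@:5]1(Oc2ccccc2)[CH2:9][CH:6]=[N:1]1`, C5 carries a methyl group and a phenoxy group, and its ring neighbours are N1 and C9. C9 is a methylene carbon, and C6, double-bonded to N1, bears one hydrogen. The drawn product is `C/[C:5](Oc1ccccc1)=[N:1]\[CH:6]=[CH2:9]`, with both groups still on C5.

B: Which bonds have to change?

A: C9-C5 breaks. C9-C6 rises to a double bond, N1-C5 rises to a double bond, and C6-N1 drops to a single bond. The step drawn here, read from left to right, is a four-electron ring opening of a 1-azetine.

B: The bond that breaks ends on C5, the carbon with both groups. How far has C9-C5 stretched at the saddle point, and do the other bonds move with it?

A: The calculation places C9-C5 at 1.57 Å at the reactant end of the path and C9-C5 at 2.11 Å at the transition state. By bond order is meant the Wiberg bond order in the IAO basis, by charge the IAO charge, at B3LYP-D3(BJ)/def2-SVP. The optimised structure shows C9-C5 with a bond order of 0.49 at the transition state and C6-N1 with a bond order of 1.57. Beside them stand C9-C6 with a bond order of 1.34 and N1-C5 with a bond order of 1.23. C9-C5 stands at 51% of its change in bond order.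

B: Where between reactant and product does that put the saddle point?

A: The saddle point is central, and along the path the bonds change in one stage.

B: As C9-C5 stretches, which of its two ends takes up charge?

A: The calculation has C9 with a charge of -0.31 e at the reactant end of the path and C9 with a charge of -0.40 e at the transition state. The other end has C5 with a charge of 0.34 e at the reactant end of the path and C5 with a charge of 0.37 e at the transition state.

B: That leaves the energy. How high is the climb, and where does the step end?

A: The setting, unless another is named: electronic energy, M06-2X/def2-TZVP//B3LYP-D3(BJ)/def2-SVP, the gas phase, with a barrier measured from the minimum at the reactant end of the path. The calculation gives a barrier that comes to 28.7 kcal/mol above the minimum at the reactant end of the path, in electronic energy at M06-2X/def2-TZVP//B3LYP-D3(BJ)/def2-SVP in the gas phase. The step ends with a reaction energy of -12.1 kcal/mol between the minima at the two ends of the path, in electronic energy at M06-2X/def2-TZVP//B3LYP-D3(BJ)/def2-SVP in the gas phase.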